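The step `CC/[N:2]=[C:7](\COC(C)=O)[N:1](C)[C:8](C)=O>>CC[N:2](/[C:7](COC(C)=O)=[N:1]/C)[C:8](C)=O` has one bond to make, C8-N2, and one bond to break, C8-N1. In the reactant, N2 carries the ethyl group and a double bond to C7, while N1 carries the methyl group and the acyl group with its carbonyl carbon C8. In the product, C8 stands on N2, beside the ethyl group. In the same step N1-C7 rises to a double bond and C7-N2 drops to a single bond. C7 bears the ester side chain and stays bonded to both nitrogens, and the ethyl and methyl groups stay on their own nitrogens.

The step drawn here, read from left to right, is a 1,3-shift of an acyl group between the two nitrogens of an amidine.

What does it cost to carry C8 across from N1 to N2? The saddle point of this shift and the minima on both sides were optimised at B3LYP-D3(BJ)/def2-SVP in the gas phase. Three questions are open. How high is the barrier at that level? What do other levels give on those structures? How far does each of them lie from the first number?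

Barriers are counted from the reactant at its lowest located minimum; unless something else is named they are given in electronic energy, in the gas phase, at B3LYP-D3(BJ)/def2-SVP. The calculation gives a barrier of 31.4 kcal/mol in electronic energy above the reactant at its lowest located minimum at B3LYP-D3(BJ)/def2-SVP in the gas phase.

What do the other levels give for the barrier? Three of them were laid as single points over the structures already optimised. The first keeps the basis set of the optimisation, and with it the step has a barrier of 30.4 kcal/mol in electronic energy above the reactant at its lowest located minimum at B3LYP/def2-SVP//B3LYP-D3(BJ)/def2-SVP in the gas phase. The second brings another functional and another basis set, and there the step has a barrier of 30.5 kcal/mol in electronic energy above the reactant at its lowest located minimum at PBE0-D3(BJ)/def2-TZVP//B3LYP-D3(BJ)/def2-SVP in the gas phase. The third keeps that basis set and brings a further functional, and the step then has a barrier of 32.4 kcal/mol in electronic energy above the reactant at its lowest located minimum at ωB97X-D/def2-TZVP//B3LYP-D3(BJ)/def2-SVP in the gas phase.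

How do the two sides of the step stand to each other? Reactant and product hold the same atoms, both as amidines, and they differ in where the acyl group sits and which nitrogen carries the double bond. For this pair the calculation finds a -1.1 kcal/mol reaction energy in electronic energy between the separate, relaxed molecules of the two sides at B3LYP-D3(BJ)/def2-SVP in the gas phase. Next in the same order of levels stands a -0.1 kcal/mol reaction energy in electronic energy between the separate, relaxed molecules of the two sides at B3LYP/def2-SVP//B3LYP-D3(BJ)/def2-SVP in the gas phase. After it comes a -0.5 kcal/mol reaction energy in electronic energy between the separate, relaxed molecules of the two sides at PBE0-D3(BJ)/def2-TZVP//B3LYP-D3(BJ)/def2-SVP in the gas phase, and the set closes with a -0.6 kcal/mol reaction energy in electronic energy between the separate, relaxed molecules of the two sides at ωB97X-D/def2-TZVP//B3LYP-D3(BJ)/def2-SVP in the gas phase.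

That leaves the last question, how far the barrier lies from its value at the level of the optimisation. Taking the levels in the order used above, in electronic energy in the gas phase, the change from B3LYP-D3(BJ)/def2-SVP to B3LYP/def2-SVP//B3LYP-D3(BJ)/def2-SVP moves the barrier, counted from the reactant at its lowest located minimum, by 0.9 kcal/mol, which counts as about the same. For the next level in that order, in electronic energy in the gas phase, the change from B3LYP-D3(BJ)/def2-SVP to PBE0-D3(BJ)/def2-TZVP//B3LYP-D3(BJ)/def2-SVP moves the barrier, counted from the reactant at its lowest located minimum, by 0.9 kcal/mol, which counts as about the same.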